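Start with what hangs on the four reacting atoms of `C/[N:2]=[C:7](N)/[C:3](C)=[CH:4]/N`. N2 is an imine nitrogen and carries a methyl group. C7, its double-bond partner, carries an amino group. C3 bears a methyl group, and C4, the end of the chain, has one hydrogen and a second amino group. The chain runs N2, C7, C3, C4, with double bonds drawn at both ends and a single bond in the middle.

The product is `C[N:2]1[C:7](N)=[C:3](C)[C@H:4]1N`. C4-N2 forms, so the two ends of the chain are joined and a ring of four atoms closes. C7-N2 drops to a single bond. C3-C4 drops to a single bond. C7-C3 rises to a double bond. Nothing is broken outright, and C4 ends up with four different neighbours, a stereocentre.

What would one expect from these drawings alone? The forecaster reasoned that a single new bond with the double bonds shifting as a whole should happen in one go, without any intermediate. The forecaster argued that the open chain gives up its conjugation for a small ring, so the closure should cost energy overall. The forecaster inferred that the transition state should then look like the product, with the two ends already drawn close. For the height of the climb, the forecaster judged that closures of this kind to four-membered rings should be costly, and it thought that the nitrogen atom and the amino groups would trim the cost only slightly.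

Now to the calculation, with two conventions stated once. For the energies, the level is B3LYP-D3(BJ)/def2-SVP in the gas phase and the energies are given in electronic energy, unless something else is named; a barrier is counted from the minimum at the reactant end of the path. For the bonding, by bond order is meant the Wiberg bond order in the IAO basis, by charge the IAO charge.

The thing to watch along the path is the gap between C4 and N2. Where do the two ends stand when the bond changes set in? The calculation gives the answer: at 2% of the stretch of the path in which the bonds change the electronic energy at B3LYP-D3(BJ)/def2-SVP in the gas phase is 20.5 kcal/mol above the minimum at the reactant end of the path, with C4-N2 at 2.43 Å (bond order 0.10).

Next comes the top of the hill. According to the calculation, the transition state comes at 57% of the stretch of the path in which the bonds change. The calculation gives a barrier of 36.8 kcal/mol in electronic energy above the minimum at the reactant end of the path at B3LYP-D3(BJ)/def2-SVP in the gas phase. With the second functional on the same geometries it gives a barrier of 37.3 kcal/mol in electronic energy above the minimum at the reactant end of the path at ωB97M-V/def2-TZVP//B3LYP-D3(BJ)/def2-SVP in the gas phase. On the height, the blind forecast of 37.0 kcal/mol for the barrier in electronic energy above the minimum at the reactant end of the path at B3LYP-D3(BJ)/def2-SVP in the gas phase came out 0.2 kcal/mol too high, which counts as a hit.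

On the placing of that summit, the blind forecast that the transition state would be late does not hold: judged by how far the bond changes have come, the transition state is central.

Beyond the top, look again at the C4-N2 contact, now on the product side. The calculation finds that at 76% of the stretch of the path in which the bonds change the electronic energy at B3LYP-D3(BJ)/def2-SVP in the gas phase is 33.6 kcal/mol above the minimum at the reactant end of the path, with C4-N2 at 1.77 Å (bond order 0.70).

That leaves the question of whether anything interrupts the run from chain to ring. On the shape of the path, the blind forecast that the path would run in one stage holds: the path has a single stage.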